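Bonds to track in `Fc1ccc(-c2cc[n:6]cc2)cc1.C[C:1](=[O:4])[O:8][OH:7]>>Fc1ccc(-c2cc[n+:6]([O-:7])cc2)cc1.C[C:1]([OH:4])=[O:8]`: N6-O7 and H7-O4 form, O7-H7 and O7-O8 break. The step drawn here, read from left to right, is an oxidation of a pyridine at nitrogen to its N-oxide by a peracid.

Left side, molecule one: `Fc1ccc(-c2cc[n:6]cc2)cc1`, a pyridine ring with a para-fluorophenyl group on the ring carbon para to N6, the two rings joined by one carbon-carbon bond. N6 carries no hydrogen and no charge as drawn, and its two neighbours are ring carbons. Left side, molecule two: `C[C:1](=[O:4])[O:8][OH:7]`, peracetic acid, with a methyl group on C1, O4 double-bonded to C1, and the chain O8, O7, H7 running off C1.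

Right side: `[O-:7][n+:6]1ccc(-c2ccc(F)cc2)cc1` is the oxidised pyridine. O7 passes from O8 to N6 and ends as a terminal oxygen, with N6 as its one bonded partner. The drawing puts a formal plus charge on N6 and a formal minus charge on O7, so the molecule is neutral overall, with the two charges on neighbouring atoms. The other product, `C[C:1](=[O:8])[OH:4]`, is acetic acid, uncharged like the peracid. H7 passes from O7 to O4, and O4 becomes the hydroxyl oxygen. C1-O4 drops to a single bond. O8-C1 rises to a double bond. O8 started with two single bonds and ends as the carbonyl oxygen. Oxygen count: the peracid has three and acetic acid two, while the pyridine starts with none and its product has one.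

The comparison is of electronic energies in the gas phase; reaction energies are differences between the separate, relaxed molecules of the two sides; the two levels differ in how the energy is computed, not in the structures: the geometries are those of B3LYP-D3(BJ)/def2-SVP. From B3LYP-D3(BJ)/def2-SVP to ωB97M-V/def2-TZVP this step's reaction energy goes from -26.0 kcal/mol to -21.3 kcal/mol: a shift of +4.7 kcal/mol. In this class, with 58 steps counted, the shift has its median at +4.1 kcal/mol; +3.8 kcal/mol to +5.0 kcal/mol holds eight of ten; this step is among those counted and lies inside that span. For a further step in this class, add 4.1 kcal/mol to the value at B3LYP-D3(BJ)/def2-SVP, and the result estimates that step's reaction energy at ωB97M-V/def2-TZVP, with a margin of 0.9 kcal/mol (how far that span reaches from its median); it is the shift's spread that the margin measures: how near either level comes to the true value is another matter. This step by the rule: -26.0 kcal/mol plus 4.1 kcal/mol comes to -21.9 kcal/mol; the value computed at ωB97M-V/def2-TZVP is -21.3 kcal/mol; the two values lie 0.6 kcal/mol apart, inside the margin.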